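Before any energy, I look at what hangs on the atoms that have to react. The reaction as drawn is `Cl[C:1]#[N+:8][O-:3].O=C1CCC[CH:7]=[C:9]1F>>O=C1CCC[C@H:7]2[O:3][N:8]=[C:1](Cl)[C@@:9]12F`. In the first molecule, C1 carries a chlorine and is triply bonded to N8, and N8 carries O3. N8 has the formal positive charge and O3 the negative one. The second molecule is a six-membered ring ketone with its ring double bond between C7 and C9. C9 carries a fluorine and stands next to the ketone carbon, while C7 carries a hydrogen and stands next to a ring methylene group.

Reading across to the product, C1 is joined to C9 and O3 is joined to C7. C1-C9 and O3-C7 are the two new bonds, and C9-C7 drops to a single bond. The link between C1 and N8 goes from triple to double as drawn. The new five-membered ring holds C7, O3, N8, C1 and C9, and it is fused to the six-membered ring. C1 keeps its chlorine, and C9 keeps its fluorine at the ring fusion.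

As drawn, from left to right, this step is a 1,3-dipolar cycloaddition of a nitrile oxide to an alkene.

Two questions matter to me as someone planning this step. How high is the saddle point above the two separate molecules, and how much energy comes out once the ring has closed? A third question comes straight after those: how far do both numbers differ from one level of theory to another?

The saddle point, where the reacting atoms form a ring of five atoms, and the minima on both sides were optimised at B3LYP-D3(BJ)/def2-SVP. Every other level here is a single point on those geometries.

What follows is electronic energy at B3LYP-D3(BJ)/def2-SVP in the gas phase wherever nothing else is named, with each barrier counted from the separated molecules. For the climb to the saddle point, the calculation gives a barrier in electronic energy above the separated molecules at B3LYP-D3(BJ)/def2-SVP in the gas phase that comes to 4.3 kcal/mol. Across the whole step it finds a -46.8 kcal/mol reaction energy in electronic energy between the separate, relaxed molecules of the two sides at B3LYP-D3(BJ)/def2-SVP in the gas phase.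

The first change of level touches the basis set alone. The climb here is a barrier in electronic energy above the separated molecules at B3LYP-D3(BJ)/def2-TZVP//B3LYP-D3(BJ)/def2-SVP in the gas phase that comes to 6.6 kcal/mol. The whole step comes to a -42.7 kcal/mol reaction energy in electronic energy between the separate, relaxed molecules of the two sides at B3LYP-D3(BJ)/def2-TZVP//B3LYP-D3(BJ)/def2-SVP in the gas phase. Set against B3LYP-D3(BJ)/def2-SVP, B3LYP-D3(BJ)/def2-TZVP//B3LYP-D3(BJ)/def2-SVP raises the barrier, counted from the separated molecules, by 2.3 kcal/mol, both in electronic energy in the gas phase.

A different functional on the original basis set comes next. What does the climb come to now? The answer is a barrier in electronic energy above the separated molecules at PBE0-D3(BJ)/def2-SVP//B3LYP-D3(BJ)/def2-SVP in the gas phase that comes to 5.2 kcal/mol. For the whole step there is a -52.6 kcal/mol reaction energy in electronic energy between the separate, relaxed molecules of the two sides at PBE0-D3(BJ)/def2-SVP//B3LYP-D3(BJ)/def2-SVP in the gas phase. Set against B3LYP-D3(BJ)/def2-SVP, PBE0-D3(BJ)/def2-SVP//B3LYP-D3(BJ)/def2-SVP moves the barrier, counted from the separated molecules, by 0.8 kcal/mol, which counts as about the same, both in electronic energy in the gas phase.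

That same functional now takes the second basis set. The climb stands at a barrier in electronic energy above the separated molecules at PBE0-D3(BJ)/def2-TZVP//B3LYP-D3(BJ)/def2-SVP in the gas phase that comes to 7.1 kcal/mol. The whole step shows a -50.0 kcal/mol reaction energy in electronic energy between the separate, relaxed molecules of the two sides at PBE0-D3(BJ)/def2-TZVP//B3LYP-D3(BJ)/def2-SVP in the gas phase. Set against B3LYP-D3(BJ)/def2-SVP, PBE0-D3(BJ)/def2-TZVP//B3LYP-D3(BJ)/def2-SVP raises the barrier, counted from the separated molecules, by 2.8 kcal/mol, both in electronic energy in the gas phase.

Two further functionals remain, each with that second basis set. For the first of them the climb is a barrier in electronic energy above the separated molecules at M06-2X/def2-TZVP//B3LYP-D3(BJ)/def2-SVP in the gas phase that comes to 12.2 kcal/mol. The whole step comes out as a -50.0 kcal/mol reaction energy in electronic energy between the separate, relaxed molecules of the two sides at M06-2X/def2-TZVP//B3LYP-D3(BJ)/def2-SVP in the gas phase. Set against B3LYP-D3(BJ)/def2-SVP, M06-2X/def2-TZVP//B3LYP-D3(BJ)/def2-SVP raises the barrier, counted from the separated molecules, by 7.9 kcal/mol, both in electronic energy in the gas phase.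

For the last functional on my list the climb is a barrier in electronic energy above the separated molecules at ωB97M-V/def2-TZVP//B3LYP-D3(BJ)/def2-SVP in the gas phase that comes to 8.7 kcal/mol. For the whole step the calculation has a -55.0 kcal/mol reaction energy in electronic energy between the separate, relaxed molecules of the two sides at ωB97M-V/def2-TZVP//B3LYP-D3(BJ)/def2-SVP in the gas phase. Set against B3LYP-D3(BJ)/def2-SVP, ωB97M-V/def2-TZVP//B3LYP-D3(BJ)/def2-SVP raises the barrier, counted from the separated molecules, by 4.3 kcal/mol, both in electronic energy in the gas phase.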